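`O=[c:8]1[o:2][c:9](-c2ccc(-c3ccc(Br)cc3)s2)[n:1][s:6]1`

The bonds that have to break are C9-O2 and S6-C8, and both belong to the ring on the left of this reaction: `O=[c:8]1[o:2][c:9](-c2ccc(-c3ccc(Br)cc3)s2)[n:1][s:6]1>>O=[C:8]=[O:2].Brc1ccc(-c2ccc([C:9]#[N+:1][S-:6])s2)cc1`. The step drawn here, read from left to right, is a loss of carbon dioxide from a 1,3,4-oxathiazol-2-one to a nitrile sulfide.

Start with the left-hand molecule, `O=[c:8]1[o:2][c:9](-c2ccc(-c3ccc(Br)cc3)s2)[n:1][s:6]1`. It holds a five-membered ring, and going round it the atoms run S6, N1, C9, O2, C8, with C8 closing back onto S6. C8 has three neighbours: S6, O2 and a carbonyl oxygen outside the ring. C9 also has three neighbours: O2, N1 and a carbon of a thiophene ring. That thiophene is joined to C9 through the carbon next to its own sulfur. The carbon on the other side of that sulfur carries a phenyl ring, and the phenyl ring has a bromine para to the link. This whole two-ring arm hangs from C9, the one atom of the five-membered ring that bears a carbon group. S6, N1 and O2 carry nothing outside the ring.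

Now cut the two bonds. C9-O2 breaks on one side of the ring and S6-C8 breaks on the other, and one molecule becomes two. The first fragment is C8 with O2 and the carbonyl oxygen, which is carbon dioxide, `O=[C:8]=[O:2]`. In it C8-O2 rises to a double bond. The second fragment keeps C9, N1, S6 and the arm, and it is the nitrile sulfide `[S-:6][N+:1]#[C:9]c1ccc(-c2ccc(Br)cc2)s1`. The link between N1 and S6 stays in place, and the three atoms now form an open chain at the end of the arm. C9-N1 is drawn there as a triple bond, N1 carries a formal positive charge and S6 a formal negative charge. The thiophene stays on C9 and the bromine stays on its phenyl ring. No bond forms between atoms that were apart in the reactant: the step is two breaks, with C8-O2 and C9-N1 gaining bond order along the way.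

How far a bond has come means the share that it has made of its change in Wiberg bond order between the path's two ends; energies are electronic, at B3LYP-D3(BJ)/def2-SVP, in the gas phase, counted from the minimum at the reactant end of the path. This step's barrier is 33.9 kcal/mol and its reaction energy +7.8 kcal/mol. At the saddle point C9-O2 measures 2.04 Å (bond order 0.27) and S6-C8 measures 2.20 Å (bond order 0.52). At the saddle point the two breaking bonds have come 62% of their way on the mean; its class, 44 steps computed alike, has a median of 62%, with eight of ten from 61% to 63%: this step lies at that median. These steps split at their median reaction energy, +8.6 kcal/mol: the less uphill half has its saddle points at a median of 62%, the other half at 62%: within a point of each other: in this class the two halves do not part; this step is of the less uphill half. Three classes computed alike, in the order of their median reaction energies, each with that median and with the median of how far the bonds have come at its saddle points: 1,461 steps of the kind a 1,3-dipolar cycloaddition of a nitrile oxide to an alkene: -34.6 kcal/mol, 26%; 165 steps of the kind a hetero-Diels-Alder reaction of a heterodiene with an alkene: -29.0 kcal/mol, 35%; this step's own class, 44 steps: +8.6 kcal/mol, 62%. Over the steps of this step's class the bond in C9-O2's place is the further along at the saddle point in 100 of every 100, the one in S6-C8's place in 0; in 0 the two are level or no call can be made; in this step C9-O2 is the further along. On a next step of this step's class allow for one point to either side of the class's median: eight of ten or more of its steps lie within that. With the geometries unchanged, a better level, ωB97M-V/def2-TZVP, gives this step a barrier of 42.2 kcal/mol and a reaction energy of +18.0 kcal/mol. At ωB97M-V/def2-TZVP the median reaction energy for this step's class would be about +18 kcal/mol in place of +8.6 kcal/mol. At ωB97M-V/def2-TZVP the median reaction energy for the 1,3-dipolar cycloaddition of a nitrile oxide to an alkene would be about -45 kcal/mol in place of -34.6 kcal/mol.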